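What can be read off the drawings before anything is computed? The first partner, `C[C:1](C)=[CH:3]N`, is an alkene: C1 carries two methyl groups, and C3 carries one hydrogen and an amino group. The second partner, `N[CH:7]=[O:5]`, has a carbonyl carbon C7 that bears a hydrogen and an amino group, doubly bonded to the oxygen O5. The product, `C[C:1]1(C)[O:5][C@H:7](N)[C@@H:3]1N`, is a ring of four atoms, three carbons and one oxygen. To get there, C3-C7 forms and C1-O5 forms. C1-C3 drops to a single bond, and C7-O5 drops to a single bond as well. Nothing is broken outright.

What would one expect from these groups alone? The forecaster reasoned, mistakenly, that the amino group on C3 makes this carbon the attacking end of the alkene, whereas in an enamine the nucleophilic end is the far carbon, here C1. It reasoned that the two methyl groups on C1 would steady positive charge there. The forecaster judged C7 to be the end that accepts the attack, though it thought that the amino group on C7 weakens this. From this it expected C3-C7 to change before C1-O5, and it expected the oxygen to close onto C1 in a separate second stage on the way down. The forecaster pictured the saddle point with one new bond partly made and the other not started, so it guessed a central position. For the height, the forecaster argued that a weak acceptor, a small ring and the absence of any surrounding medium should all cost energy.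

Two conventions have to be fixed before any number means something. On energies: unless something else is named, an energy here is an electronic energy at B3LYP-D3(BJ)/def2-SVP in the gas phase, and a barrier is counted from the complex of the two partners. On bonds: the bond orders are of Wiberg's kind, in the IAO basis.

Where do the four reacting atoms stand at the reactant end of the path? In the calculation, at 2% of the stretch of the path in which the bonds change the electronic energy at B3LYP-D3(BJ)/def2-SVP in the gas phase is 34.2 kcal/mol above the complex of the two partners, with C3-C7 at 2.27 Å (bond order 0.08), C1-O5 at 2.33 Å (0.03).

How high is the top? The path passes over a 60.6 kcal/mol barrier in electronic energy above the complex of the two partners at B3LYP-D3(BJ)/def2-SVP in the gas phase. On the same geometries the second method yields a 58.4 kcal/mol barrier in electronic energy above the complex of the two partners at ωB97M-V/def2-TZVP//B3LYP-D3(BJ)/def2-SVP in the gas phase. As to the height, the blind forecast of 32.0 kcal/mol for the barrier in electronic energy above the complex of the two partners at B3LYP-D3(BJ)/def2-SVP in the gas phase lies 28.6 kcal/mol under the calculated value.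

Where on the path does that top lie? The blind forecast that the transition state would be central holds: judged by how far the bond changes have come, the transition state is central.

Next to look at are the two new contacts near the product end, where the ring of four atoms is closing. There at 96% of the stretch of the path in which the bonds change the electronic energy at B3LYP-D3(BJ)/def2-SVP in the gas phase is 22.2 kcal/mol above the complex of the two partners, with C3-C7 at 1.58 Å (bond order 0.92), C1-O5 at 1.60 Å (0.83).

Does the way between these points have a break in it? On the shape of the path, the blind forecast that the path would run in two stages does not hold: the path has a single stage.

There remains the sequence of the two new bonds. The forecast that C3-C7 would change before C1-O5 along the path has the numbers leaning for it: they put C3-C7 ahead, though not by enough on every measure for a firm call.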